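In the reaction as drawn, `c1ccc([N+:2](=[CH2:4])[O-:6])cc1.c1coc([C:7]#[CH:8])n1>>c1ccc([N:2]2[CH2:4][CH:8]=[C:7](c3ncco3)[O:6]2)cc1`, a phenyl group sits on N2 of one partner and an oxazole ring on C7 of the other. N2 carries the formal positive charge. It is double-bonded to the methylene carbon C4 and single-bonded to O6, which carries the formal negative charge and has no other bond. In the second partner, C7 and C8 are joined by a triple bond. C7 bears the oxazole ring through the ring carbon that stands between the ring oxygen and the ring nitrogen, and C8 bears one hydrogen.

As drawn, from left to right, this step is a 1,3-dipolar cycloaddition of a nitrone to an alkyne.

Two bonds form as drawn, C4-C8 and O6-C7. The drawing links the methylene carbon C4 to C8, the alkyne carbon with the hydrogen, and O6 to C7, the alkyne carbon with the oxazole ring. C4-N2 drops to a single bond, and a double bond joins C7 and C8 on the right-hand side. The new ring has five members: N2, C4, C8, C7 and O6. In that ring O6 stands between the two atoms that bear groups, N2 and C7, while the neighbours C4 and C8 bear only hydrogens.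

For the path itself, unless something else is named, barriers are counted from the complex of the two partners and given in electronic energy, in the gas phase, at B3LYP-D3(BJ)/def2-SVP. Throughout, by bond order is meant the Wiberg bond order in the IAO basis.

The pairs to watch are C4 with C8 and O6 with C7. In the calculation, once 26% of the stretch of the path in which the bonds change lies behind, the electronic energy at B3LYP-D3(BJ)/def2-SVP in the gas phase has come to 9.1 kcal/mol above the complex of the two partners; C4-C8 measures 2.23 Å (bond order 0.27), O6-C7 measures 2.40 Å (0.15).

Where does the transition state lie? On this path, 32% of the stretch of the path in which the bonds change lies before the transition state. The two forming bonds have made 27% of their change in bond order at the transition state, on average: by that measure (under 40% early, over 60% late) it is early; where it lies on the way, in per cent of the stretch, is another measure.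

How high is that saddle point? The climb to it is computed as a 9.6 kcal/mol barrier at B3LYP-D3(BJ)/def2-SVP in the gas phase, in electronic energy, above the complex of the two partners, beside a 13.7 kcal/mol barrier at ωB97M-V/def2-TZVP//B3LYP-D3(BJ)/def2-SVP in the gas phase, in electronic energy, above the complex of the two partners.

Do C4-C8 and O6-C7 change together, or one after the other? Along the path O6-C7 lags behind C4-C8. C4-C8 has made half of its change by 40% of the stretch of the path in which the bonds change, and O6-C7 has made half of its change by 67% of that stretch. Along the path the bonds change in one stage.

The same pairs, C4 with C8 and O6 with C7, come into view once more. Then, once 74% of the stretch of the path in which the bonds change lies behind, the electronic energy at B3LYP-D3(BJ)/def2-SVP in the gas phase has come to 12.0 kcal/mol below the complex of the two partners; C4-C8 measures 1.58 Å (bond order 0.92), O6-C7 measures 1.89 Å (0.61).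

The path goes on beyond the point at 74% of that stretch: the energy there is still 36.0 kcal/mol above the minimum at the product end of the path. The calculation gives a reaction energy of -48.0 kcal/mol at B3LYP-D3(BJ)/def2-SVP in the gas phase, in electronic energy, between the minima at the two ends of the path.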